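Read from its labels, the reaction `CC(C)/[CH:5]=[S+:8]/[O-:3].Fc1ccccc1[CH:4]=[CH2:6]>>CC(C)[C@@H:5]1[S:8][O:3][C@H:4](c2ccccc2F)[CH2:6]1` has two bonds to be made, C5-C6 and O3-C4. The step drawn here, read from left to right, is a 1,3-dipolar cycloaddition of a sulfine (a thiocarbonyl oxide) to an alkene. This sulfine has two forms, and this step starts from the one with the larger group on carbon across from the oxygen; its barrier and reaction energy count from that form alone. In the sulfine, C5 carries one hydrogen and an isopropyl group and is double-bonded to S8; S8 bears a formal positive charge, and O3, bonded to S8, bears a formal negative one. The alkene is a styrene: C4 carries one hydrogen and a phenyl ring with fluorine on the carbon ortho to the point of attachment, and C6 is the terminal methylene, double-bonded to C4. C5-S8 drops to a single bond, and C6-C4 drops to a single bond. The new bond C5-C6 joins the sulfine carbon to the methylene end of the alkene; the new bond O3-C4 joins the oxygen to the carbon that holds the aryl ring. The product has no formal charge on S8 or O3. It is a saturated five-membered ring whose atoms run C5, S8, O3, C4, C6. C5 and C4 are stereocentres in the product, each drawn with a defined configuration, and C6 is the ring methylene between them. The geometries are those optimised in the gas phase, and a solvent model enters by single-point energies on them; every barrier is taken from the separated molecules; barriers are told in electronic energy, at B3LYP-D3(BJ)/def2-SVP. This step's barrier stands at 3.8 kcal/mol in the gas phase and at 4.3 kcal/mol in a conductor-like polarizable continuum model of acetonitrile; that makes a shift of +0.5 kcal/mol. In the class as counted, 492 steps, the shift of the barrier has +2.5 kcal/mol as its median and +1.2 kcal/mol to +3.6 kcal/mol as the span of eight in ten; this step, itself counted, lies below that span. For a further step that belongs to this class, its barrier in the gas phase plus 2.5 kcal/mol stands for the one in the conductor-like model of acetonitrile, plus or minus 1.3 kcal/mol (so far does the span reach from its median); the margin is as wide as the shift scatters in the class and says nothing of a model's accuracy; at 1.3 kcal/mol the margin is over half of the median's 2.5 kcal/mol: the rule says which way the barrier shifts rather than how far. Carried out on this step, the rule gives 3.8 kcal/mol plus 2.5 kcal/mol, that is 6.3 kcal/mol; computed in the conductor-like model of acetonitrile, the barrier is 4.3 kcal/mol, and that leaves 2.0 kcal/mol, outside the margin; without the 2.5 kcal/mol of the rule the gap is 0.5 kcal/mol, the smaller of the two: here the 2.5 kcal/mol takes the estimate further off. The def2-SVP basis is too small for the bonds of oxidised sulfur. With the geometries unchanged, a better level, ωB97M-V/def2-TZVP, gives this step a gas-phase barrier of 15.4 kcal/mol.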